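`CC(=O)N1[CH2:7][CH:6]=[C:1](C(=O)N(C)C)[CH2:4]1`

How does this five-membered ring give up its two hydrogens, and how hard is that for it?

Let us start with what the drawing tells you. The ring nitrogen carries an acetyl group and is bonded to C4 and C7, the two saturated ring carbons. H4 sits on C4 and H7 sits on C7. C1 carries the dimethylamide group and is bonded to C4, while C6 bears one hydrogen and links C1 to C7. Here is the reaction as drawn: `CC(=O)N1[CH2:7][CH:6]=[C:1](C(=O)N(C)C)[CH2:4]1>>CC(=O)n1[cH:7][cH:6][c:1](C(=O)N(C)C)[cH:4]1.[H][H]`.

The step drawn here, read from left to right, is a loss of dihydrogen from a five-membered ring (a 1,4-elimination across the ring).

Two bonds break and one forms: H7-C7 and C4-H4 break, and H7-H4 forms.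

Now think as the forecaster did, with only these structures in hand. The forecaster thought that both hydrogens would leave through a single cyclic transition state, so it expected one stage with no intermediate. The forecaster reasoned, mistakenly, that the amide group on C1 would make C4-H4 the more acidic of the two bonds to carbon; it is H7-C7 that this group acidifies by conjugation through the double bond. From that mistaken premise it reasoned that H7 would then move toward H4 as a hydride-like partner. The forecaster concluded that the breaking of H7-C7 would lead the formation of H7-H4. The forecaster expected the transition state to lie roughly midway between reactant and product. The forecaster reasoned that the bonds to carbon would have to stretch a great deal before the new bond paid back, and it guessed its figure for the barrier from that.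

Now let us walk along the path. For everything that comes next, the level is B3LYP-D3(BJ)/def2-SVP in the gas phase, the energies are given in electronic energy and a barrier is counted from the minimum at the reactant end of the path, unless something else is named. We also need a convention for the bonds: the bond orders are of Wiberg's kind, in the IAO basis.

Keep your eye on H7-H4, H7-C7 and C4-H4: once 4% of the stretch of the path in which the bonds change lies behind, the electronic energy at B3LYP-D3(BJ)/def2-SVP in the gas phase has come to 30.2 kcal/mol above the minimum at the reactant end of the path; H7-H4 measures 1.62 Å (bond order 0.05), H7-C7 measures 1.20 Å (0.85), C4-H4 measures 1.18 Å (0.86).

Where does the transition state lie? The transition state comes at 38% of the stretch of the path in which the bonds change. The blind forecast that the transition state would be central holds: judged by how far the bond changes have come at the transition state, 47% on average (under 40% early, over 60% late), the transition state is central; the per cent of the stretch says where it lies on the way, which is another measure.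

How high is that saddle point? The calculation arrives at a barrier that comes to 59.5 kcal/mol in electronic energy above the minimum at the reactant end of the path at ωB97M-V/def2-TZVP//B3LYP-D3(BJ)/def2-SVP in the gas phase. The path itself has a barrier that comes to 56.9 kcal/mol in electronic energy above the minimum at the reactant end of the path at B3LYP-D3(BJ)/def2-SVP in the gas phase. The blind forecast of 42.0 kcal/mol for the barrier in electronic energy above the minimum at the reactant end of the path at B3LYP-D3(BJ)/def2-SVP in the gas phase was 14.9 kcal/mol too low.

Now the shape of the path: the blind forecast that the path would run in one stage holds: the path runs in one stage.

And do H7-C7 and C4-H4 change together or one after the other? Along the path H7-C7 and C4-H4 change together. As for H7-C7 set against H7-H4, the blind forecast that H7-C7 would change before H7-H4 along the path has the numbers leaning in its favour: the bond orders put H7-C7 slightly ahead, though not by enough on every measure for a firm call.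

Go on past the saddle point and look at the same three bonds again: once 50% of the stretch of the path in which the bonds change lies behind, the electronic energy at B3LYP-D3(BJ)/def2-SVP in the gas phase has come to 53.6 kcal/mol above the minimum at the reactant end of the path; H7-H4 measures 0.92 Å (bond order 0.62), H7-C7 measures 1.65 Å (0.28), C4-H4 measures 1.62 Å (0.29).

At 50% of that stretch the path is not yet at its end: the energy there lies 40.7 kcal/mol above the minimum at the product end of the path. The whole step comes with a reaction energy of 12.9 kcal/mol in electronic energy between the minima at the two ends of the path at B3LYP-D3(BJ)/def2-SVP in the gas phase.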